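`C[C:3]1=[N+:8]([O-:1])CCC1.CO/[CH:2]=[CH:6]/C`

Notes on this one, for later. Bonds to make: C3-C2 and O1-C6. Nothing drawn has to break outright: C3-N8 drops to a single bond, C2-C6 drops to a single bond, and N8 stays attached to O1 on both sides of the arrow. The reaction as drawn: `C[C:3]1=[N+:8]([O-:1])CCC1.CO/[CH:2]=[CH:6]/C>>CO[C@@H:2]1[C@@:3]2(C)CCC[N:8]2[O:1][C@H:6]1C`. The step drawn here, read from left to right, is a 1,3-dipolar cycloaddition of a nitrone to an alkene.

Left side, atom by atom. The nitrone `C[C:3]1=[N+:8]([O-:1])CCC1` is a five-membered ring made of C3, N8 and three methylene carbons. C3 carries a methyl group and is double-bonded to N8. N8 has the formal positive charge, O1 the formal negative one. The alkene `CO/[CH:2]=[CH:6]/C` has the methoxy group on C2 and a methyl group on C6.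

Right side: `CO[C@@H:2]1[C@@:3]2(C)CCC[N:8]2[O:1][C@H:6]1C`. C3 now has four single bonds, to its methyl group, to a ring methylene, to N8 and to C2. C2, C3, N8, O1 and C6 make a new five-membered ring, and that ring shares C3-N8 with the old one. C2, C3 and C6 are drawn as stereocentres.

Conventions for everything below. Unless something else is named, an energy here is an electronic energy at B3LYP-D3(BJ)/def2-SVP in the gas phase and a barrier is counted from the complex of the two partners. Bond orders are Wiberg bond orders in the IAO basis.

Two atom pairs to keep an eye on along the path: C3 with C2, and O1 with C6. 4% of the way along the stretch of the path in which the bonds change, the electronic energy at B3LYP-D3(BJ)/def2-SVP in the gas phase lies 10.9 kcal/mol above the complex of the two partners; C3-C2 measures 2.65 Å (bond order 0.05), O1-C6 measures 2.48 Å (0.06).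

Where does the transition state lie? The transition state is reached at 53% of the stretch of the path in which the bonds change. How high is it? The climb comes out as a barrier of 26.6 kcal/mol at B3LYP-D3(BJ)/def2-SVP in the gas phase, in electronic energy, above the complex of the two partners. Beside it stands a barrier of 30.2 kcal/mol at ωB97M-V/def2-TZVP//B3LYP-D3(BJ)/def2-SVP in the gas phase, in electronic energy, above the complex of the two partners. At that saddle point the reacting atoms form a ring of five atoms, and the geometry is endo, with the methyl group on C6 as the reference group. The path runs in one stage. How far have the two forming bonds come at the transition state? Early or late is judged here by the bond orders: on average the two forming bonds have come 45% of their way at the transition state (early under 40%, late over 60%), which makes it central; the place on the way, in per cent of the stretch, is a second measure.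

Back to the pair C3-C2 and the pair O1-C6, right beside the top of the profile. 51% of the way along the stretch of the path in which the bonds change, the electronic energy at B3LYP-D3(BJ)/def2-SVP in the gas phase lies 26.5 kcal/mol above the complex of the two partners; C3-C2 measures 2.17 Å (bond order 0.41), O1-C6 measures 2.01 Å (0.40). The point at 51% of that stretch is not the path's end: its energy stands 33.1 kcal/mol above the minimum at the product end of the path. The whole path carries a -6.6 kcal/mol reaction energy at B3LYP-D3(BJ)/def2-SVP in the gas phase, in electronic energy, between the minima at the two ends of the path.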